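`FC(F)(F)[C:2](=[NH:3])[O:6][CH2:9]/[CH:7]=[CH:5]\c1cccnc1`

The bond to be made, N3-C5, and the bond to be broken, O6-C9, belong to this step: `FC(F)(F)[C:2](=[NH:3])[O:6][CH2:9]/[CH:7]=[CH:5]\c1cccnc1>>FC(F)(F)[C:2]([NH:3][C@H:5](c1cccnc1)[CH:7]=[CH2:9])=[O:6]`. As drawn, from left to right, this step is a [3,3]-sigmatropic rearrangement of an allylic imidate to an amide (the Overman type).

In the reactant, C2 carries the trifluoromethyl group and is joined to N3 by a double bond and to O6 by a single bond. N3 bears one hydrogen. O6 is bonded to the methylene carbon C9, and C9 to C7. C7 and C5 share the carbon-carbon double bond, and each bears one hydrogen. C5 also carries a pyridine ring, with one ring carbon between the point of attachment and the ring nitrogen. The double bond is drawn cis, with C9 and the pyridine ring on the same side of it. The reacting atoms run as a chain, N3, C2, O6, C9, C7, C5, with N3 and C5 as its two ends and O6-C9 as its middle link. At the saddle point these six atoms form a ring, a chair.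

In the product, C5 is a drawn stereocentre bearing N3, C7, the pyridine ring and one hydrogen, and N3 bears C2, C5 and one hydrogen. C2-O6 rises to a double bond and N3-C2 drops to a single bond, which makes C2 the carbonyl carbon of the amide. C9-C7 rises to a double bond and C7-C5 drops to a single bond, which gives C5 a terminal vinyl group.

B3LYP-D3(BJ)/def2-SVP, gas phase, for energies, geometries and harmonic frequencies alike; in this class one molecule passes through the saddle point, and both barriers count from the reactant at its lowest located minimum. Vibrations keep half a quantum each even at absolute zero: the zero-point energy; its change on the way to the saddle point goes into the barrier. In electronic energy the barrier is 33.8 kcal/mol, with zero-point energy 32.0 kcal/mol: this step's correction comes to -1.8 kcal/mol. 226 steps counted for the class: a median correction of -1.2 kcal/mol, four in five between -1.7 kcal/mol and -0.9 kcal/mol; this step's correction lies under that range. On a further step of the class take 1.2 kcal/mol off the electronic barrier and keep a margin of 0.5 kcal/mol: that held in at least four of five counted steps. Applied here the rule yields 32.6 kcal/mol, the calculation 32.0 kcal/mol; that leaves 0.6 kcal/mol, which is outside the margin.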